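B: Where on the way through `CC(C)(C)[C-:7]([CH:6]=[CH2:2])[N+:3](C)=[CH2:4]>>CC(C)(C)[C:7]1=[CH:6][CH2:2][CH2:4][N:3]1C` does the transition state lie, and how high does it stand?

A: Start with the drawing. C7 carries the formal negative charge and a tert-butyl group, and it is bonded to N3 and to C6. N3 carries the formal positive charge and a methyl group, and its double bond runs to the methylene end C4. C6 is double-bonded to the other methylene end, C2.

B: What has to change on the way to the product?

A: One new bond forms, C4-C2. N3-C4 drops to a single bond, C6-C2 drops to a single bond, and C7-C6 rises to a double bond. The product holds a five-membered ring.

A: The step drawn here, read from left to right, is a 1,5-electrocyclisation of a C-vinyl azomethine ylide.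

B: Do these changes run in one sweep, or does the path pause somewhere?

A: Along the path the bonds change in one stage.

B: How long is the new link at the saddle point?

A: The optimised structure has C4-C2 measuring 2.50 Å at the transition state, and the path ends with C4-C2 measuring 1.54 Å at the product end of the path.

B: And how far has each bond come?

A: The charges are IAO charges and the bond orders are of Wiberg's kind, in the IAO basis, at B3LYP-D3(BJ)/def2-SVP. The ring closure shows a bond order of 0.39 for C4-C2 at the transition state. C4-C2 has made 25% of its change in bond order. The bonds around it carry a bond order of 1.45 for C7-C6, a bond order of 1.31 for N3-C4 and a bond order of 1.50 for C6-C2.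

B: Then where between the two ends does it lie?

A: The transition state is early.

B: Does charge shift on the two closing carbons on the way there?

A: The calculation has -0.30 e on C4 at the reactant end of the path, then -0.26 e on C4 at the transition state. The other closing carbon shows -0.37 e on C2 at the reactant end of the path, then -0.36 e on C2 at the transition state.

B: Now the height.

A: The level is ωB97M-V/def2-TZVP//B3LYP-D3(BJ)/def2-SVP in the gas phase and the energies are given in electronic energy, unless something else is named; a barrier is counted from the reactant at its lowest located minimum. For this ring closure the calculation gives a barrier of 4.7 kcal/mol in electronic energy above the reactant at its lowest located minimum at ωB97M-V/def2-TZVP//B3LYP-D3(BJ)/def2-SVP in the gas phase.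

B: And with a polar continuum around the molecule?

A: Going from the gas phase to the SMD (solvation model based on density) continuum model of acetonitrile at B3LYP-D3(BJ)/def2-SVP, in electronic energy, lowers the barrier, counted from the reactant at its lowest located minimum, by 1.6 kcal/mol.

B: Where does the step end?

A: The ring closes with a reaction energy of -54.3 kcal/mol in electronic energy between the separate, relaxed molecules of the two sides at ωB97M-V/def2-TZVP//B3LYP-D3(BJ)/def2-SVP in the gas phase.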